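`C1CC12[CH:6]=[CH:1][CH:5]=[CH:7]2.C[C:4](C1CC1)=[S:9]>>C[C@@:4]1(C2CC2)[C@@H:6]2C3(CC3)[C@@H:7]([CH:5]=[CH:1]2)[S:9]1`

`C1CC12[CH:6]=[CH:1][CH:5]=[CH:7]2.C[C:4](c1ccco1)=[S:9]>>C[C@@:4]1(c2ccco2)[C@@H:6]2C3(CC3)[C@@H:7]([CH:5]=[CH:1]2)[S:9]1`

The two reactions drawn here belong to one class: read from left to right, each is a hetero-Diels-Alder reaction of a diene with a thiocarbonyl compound.

Same in the cyclopropyl member and the 2-furyl member: the diene, a five-membered carbon ring with double bonds between C6 and C1 and between C5 and C7, and a single bond linking C1 to C5. Its fifth ring carbon, unlabelled, stands between C6 and C7 and is a spiro centre, shared with a three-membered ring. The partner is a thiocarbonyl compound with a double bond between C4 and S9 and a methyl group on C4.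

Two bonds form. C6-C4 forms, joining one end of the diene to the thiocarbonyl carbon, and C7-S9 forms, joining the other end to sulfur. No bond breaks outright. C4-S9 drops to a single bond, C6-C1 drops to a single bond, C5-C7 drops to a single bond, and C1-C5 rises to a double bond.

One group differs: the second substituent on C4. In the cyclopropyl member it is a three-membered carbon ring, attached through one of its carbons. In the 2-furyl member it is a five-membered ring holding one oxygen, attached through the carbon next to that oxygen. Either way, the group sits directly on C4, a reacting atom.

Each product is bicyclic: a new six-membered ring of C4, C6, C1, C5, C7 and S9, spanned between C6 and C7 by the spiro carbon, which keeps its three-membered ring.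

The numbers compared are barriers at B3LYP-D3(BJ)/def2-SVP in the gas phase; at 1.0 kcal/mol or less a gap counts as too close to call; one set of geometries, from B3LYP-D3(BJ)/def2-SVP, serves both kinds of energy, and the harmonic frequencies come from there too; either member's barrier starts from the separated molecules; the zero-point-corrected energy is the electronic energy plus the zero-point energy of the harmonic vibrations.

For the cyclopropyl member the barrier in electronic energy is 7.6 kcal/mol, for the 2-furyl member it is 6.3 kcal/mol; between the two lies a gap of 1.3 kcal/mol, the 2-furyl member being the lower.

In the zero-point-corrected energy, the cyclopropyl member has a barrier of 9.0 kcal/mol and the 2-furyl member one of 7.5 kcal/mol; between the two lies a gap of 1.5 kcal/mol, the 2-furyl member being the lower.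

The barriers move by +1.4 kcal/mol for the cyclopropyl member and by +1.2 kcal/mol for the 2-furyl member between electronic energy and the zero-point-corrected energy; the gap between the two, counted as the 2-furyl member's barrier less the cyclopropyl member's, changes from -1.3 kcal/mol to -1.5 kcal/mol, by 0.2 kcal/mol.

For the 80 pairs counted in this class, which 107 reactions make up, 1.3 kcal/mol is the median size of a barrier's move and 0.1 kcal/mol that of a gap's; eight of ten gaps move by 0.3 kcal/mol or less; 57 of the pairs have a gap that is called in electronic energy: in the zero-point-corrected energy the order is kept in 57 of these, turned round in none and too close to call in none; this pair is among those counted.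

Turning to a further pair of the class, what the gap is in electronic energy serves as the estimate in the zero-point-corrected energy, and eight of ten stay within 0.3 kcal/mol of that; the barriers themselves move at least twice as far: 1.3 kcal/mol in the median against 0.1 kcal/mol; these numbers leave aside how near the harmonic treatment comes to the truth.

Worked on this pair: a move of 0.2 kcal/mol, within the allowance of 0.3 kcal/mol; the order of the two holds, with the 2-furyl member the lower in electronic energy as in the zero-point-corrected energy.

How often such an estimate holds was counted on some computed cases of the class; for further cases it may hold less often.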